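The open chain `[H]/[N:1]=[C:7](O)\[C:9](C)=[CH:6]\C` runs from N1 through C7 and C9 to C6. N1 carries a hydrogen, C7 a hydroxyl group, C9 a methyl group, and C6 a hydrogen and a methyl group. The product `C[C@H:6]1[NH:1][C:7](O)=[C:9]1C` holds the same four atoms in a ring of four.

Which bonds must change? C6-N1 forms, and this closes the ring. C9-C6 drops to a single bond, C7-C9 rises to a double bond, and C7-N1 drops to a single bond. Nothing breaks, and N1 keeps its hydrogen.

What would one expect from the structures alone? The forecaster reasoned that the two chain ends would have to twist out of conjugation while a small ring is built, so the climb should be costly. The forecaster judged the ring to be less stable than the open chain, and it reasoned that the transition state should therefore be late. The forecaster held that the lone pair on nitrogen would take no separate part, so that ring closure, twisting of the ends and the shift of the double bonds should run in one stage.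

Two conventions come in at this point. In what follows, energies are given in electronic energy at B3LYP-D3(BJ)/def2-SVP in the gas phase, unless something else is named, and a barrier is counted from the minimum at the reactant end of the path. As for how far a bond has come, bond orders are Wiberg bond orders in the IAO basis.

How does the new bond stand near the middle of the path? The thing to look at is the distance between the two chain ends, and the calculation gives that at 51% of the stretch of the path in which the bonds change the electronic energy at B3LYP-D3(BJ)/def2-SVP in the gas phase is 51.5 kcal/mol above the minimum at the reactant end of the path, with C6-N1 at 2.17 Å (bond order 0.47).

Where does the top of the path lie? According to the calculation, the transition state comes at 59% of the stretch of the path in which the bonds change. On the placement: the blind forecast that the transition state would be late does not hold: judged by how far the bond changes have come, the transition state is central.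

How high is that top? The calculation gives a 52.5 kcal/mol barrier in electronic energy above the minimum at the reactant end of the path at B3LYP-D3(BJ)/def2-SVP in the gas phase. On the same geometries the second level gives a 53.9 kcal/mol barrier in electronic energy above the minimum at the reactant end of the path at ωB97M-V/def2-TZVP//B3LYP-D3(BJ)/def2-SVP in the gas phase. On the height: the blind forecast of 40.0 kcal/mol for the barrier in electronic energy above the minimum at the reactant end of the path at B3LYP-D3(BJ)/def2-SVP in the gas phase came out 12.5 kcal/mol too low.

What does the ring look like beyond the top? Again the distance between N1 and C6 is the thing to watch, and the calculation gives that at 76% of the stretch of the path in which the bonds change the electronic energy at B3LYP-D3(BJ)/def2-SVP in the gas phase is 48.1 kcal/mol above the minimum at the reactant end of the path, with C6-N1 at 1.93 Å (bond order 0.78).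

Does the path show anything beside this single hump? On the shape of the path: the blind forecast that the path would run in one stage holds: the path has a single stage.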